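`CCC[C:4]#[N+:5][N-:8][C:3](OC)=[CH2:2]`

Student: Which number do I quote as "the barrier" of this step, when several different values are going around?

Tutor: Let us look at the groups on the reacting atoms before any energy comes in. C4 carries a propyl group and is drawn with a triple bond to N5, which bears a formal positive charge. N5 is joined to N8, which bears a formal negative charge. N8 is joined to C3, and C3 carries a methoxy group and a double bond to C2, a methylene end. The step as drawn is `CCC[C:4]#[N+:5][N-:8][C:3](OC)=[CH2:2]>>CCC[C:4]1=[N:5][N:8]=[C:3](OC)[CH2:2]1`

C4-C2 closes as the one new bond, and the product holds a five-membered ring. N8-C3 rises to a double bond. C3-C2 drops to a single bond. C4-N5 is drawn triple on the left and double on the right. As drawn, from left to right, this step is a 1,5-electrocyclisation of an N-vinyl nitrile imine.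

Two questions are open now. How high does the saddle point stand above the reactant? And how far does that number move as we change the kind of energy? Throughout, energies are given in electronic energy at ωB97M-V/def2-TZVP//B3LYP-D3(BJ)/def2-SVP in the gas phase and a barrier is counted from the reactant at its lowest located minimum, unless something else is named.

The bare electronic energy is our starting point, and here the calculation finds a 12.8 kcal/mol barrier at ωB97M-V/def2-TZVP//B3LYP-D3(BJ)/def2-SVP in the gas phase, in electronic energy, above the reactant at its lowest located minimum. Zero-point energy is the next term, and with it the step has a 12.0 kcal/mol barrier at ωB97M-V/def2-TZVP//B3LYP-D3(BJ)/def2-SVP in the gas phase, in electronic energy with zero-point energy, above the reactant at its lowest located minimum. Enthalpy comes next, with an 11.5 kcal/mol barrier at ωB97M-V/def2-TZVP//B3LYP-D3(BJ)/def2-SVP in the gas phase, in enthalpy, above the reactant at its lowest located minimum.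

The quantity that enters a rate expression is the gap between the reactant and the saddle point at a given temperature and standard state, with thermal motion counted in. Taking the harmonic treatment first, the step has a 12.9 kcal/mol barrier at ωB97M-V/def2-TZVP//B3LYP-D3(BJ)/def2-SVP in the gas phase, in free energy (harmonic, 1 atm), above the reactant at its lowest located minimum. A separate treatment of the low modes brings a 12.6 kcal/mol barrier at ωB97M-V/def2-TZVP//B3LYP-D3(BJ)/def2-SVP in the gas phase, in free energy (low modes after Grimme, 1 atm), above the reactant at its lowest located minimum.

The standard state is the remaining choice. The harmonic treatment then carries a 12.9 kcal/mol barrier at ωB97M-V/def2-TZVP//B3LYP-D3(BJ)/def2-SVP in the gas phase, in free energy (harmonic, 1 M), above the reactant at its lowest located minimum. With the low-mode treatment, the step has a 12.6 kcal/mol barrier at ωB97M-V/def2-TZVP//B3LYP-D3(BJ)/def2-SVP in the gas phase, in free energy (low modes after Grimme, 1 M), above the reactant at its lowest located minimum.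

So each of these is a correct value, provided you say which kind of energy you mean. Now for where the step leads.

The step has a -43.6 kcal/mol reaction energy at B3LYP-D3(BJ)/def2-SVP in the gas phase, in electronic energy, between the minima at the two ends of the path. It also has a -54.3 kcal/mol reaction energy at ωB97M-V/def2-TZVP//B3LYP-D3(BJ)/def2-SVP in the gas phase, in electronic energy, between the minima at the two ends of the path.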